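Student: What happens in `O=c1o[cH:4][cH:6][cH:7][c:8]1F.C[C:1]#[C:9]C=O>>C[C:1]1=[C:9](C=O)[C@H:4]2OC(=O)[C@:8]1(F)[CH:7]=[CH:6]2`, how high is the barrier, and how far along are the two new bonds at the transition state?

Tutor: Seeing only the structures, the forecaster thought that the ring would act as a cyclic diene across C4, C6, C7 and C8 and that the triple bond would act as the dienophile through C1 and C9. Let us fix the names before we follow that thought. As drawn, from left to right, this step is a Diels-Alder reaction of a 2-pyrone with an alkyne. Partner A is `O=c1o[cH:4][cH:6][cH:7][c:8]1F`, which bears C4, C6, C7 and C8, and partner B is `C[C:1]#[C:9]C=O`, which bears C1 and C9. Now read the drawing slowly. C4 is bonded to the ring oxygen, and C8 carries the fluorine beside the lactone carbonyl. C1 carries the methyl group, and C9 carries the aldehyde group. Two bonds form, C4-C9 and C8-C1.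

From here the forecaster went on to the ends of the diene. The forecaster reasoned, mistakenly, that the ring oxygen would push electron density toward C4 and would make that end the more nucleophilic one; a π donor on C4 in fact pushes density toward the far end, C8. It reasoned that the lactone carbonyl and the fluorine would pull density from C8, and that this end would be sluggish. The forecaster expected the aldehyde to lower the alkyne orbitals and to pull hardest at C1. From its mistaken premise about C4, the forecaster concluded that the pairing of C4 with C9 and of C8 with C1 would run against the natural electronic complementarity. The two forming bonds should then differ only moderately in length, with C4-C9 somewhat more advanced and C8-C1 the longer of the pair. The forecaster expected both partners to cost extra energy to distort, and it reasoned that bringing two molecules together would cost entropy as well. It judged that the transition state would be neither very early nor very late.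

Now let us open the calculation, one question at a time. What follows is free energy (harmonic, 1 atm) at ωB97X-D/def2-SVP on geometries from B3LYP-D3(BJ)/def2-SVP in the gas phase wherever nothing else is named, with each barrier counted from the separated molecules. Take the saddle point apart into its two partners, each held in its transition-state shape. The 18.8 kcal/mol of electronic energy to distort partner A, the 13.9 kcal/mol of electronic energy to distort partner B and the electronic interaction energy of -21.0 kcal/mol between them add up to the barrier of 11.7 kcal/mol in electronic energy above the separated molecules at B3LYP-D3(BJ)/def2-SVP in the gas phase. Next, look at the frontier orbitals of the separated partners. The gap from the HOMO of partner B to the LUMO of partner A at B3LYP-D3(BJ)/def2-SVP, 5.4 eV, is larger than the gap from the HOMO of partner A to the LUMO of partner B at B3LYP-D3(BJ)/def2-SVP, 5.0 eV. Across the whole step, the calculation arrives at a reaction energy in free energy (harmonic, 1 atm) between the separate, relaxed molecules of the two sides at ωB97X-D/def2-SVP//B3LYP-D3(BJ)/def2-SVP in the gas phase that comes to -29.1 kcal/mol.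

Now for the height of the climb in free energy. The barrier in free energy (harmonic, 1 atm) above the separated molecules in the gas phase, always with the saddle point and the minima on both sides as optimised at B3LYP-D3(BJ)/def2-SVP, comes to 26.9 kcal/mol at B3LYP-D3(BJ)/def2-SVP, 26.4 kcal/mol at B3LYP-D3(BJ)/6-31G(d), 28.4 kcal/mol at M06-2X/6-31G(d), 32.1 kcal/mol at ωB97M-V/def2-TZVP and 30.9 kcal/mol at ωB97X-D/def2-SVP. The blind forecast of 29.0 kcal/mol for the barrier in free energy (harmonic, 1 atm) above the separated molecules at ωB97X-D/def2-SVP//B3LYP-D3(BJ)/def2-SVP in the gas phase lies 1.9 kcal/mol under the calculated value and counts as a hit.

Let us turn to the saddle point itself, which has a single imaginary frequency of 464i cm-1. The path runs in one stage. Of the stretching of the two forming bonds in the imaginary mode, C8-C1 makes up 30%, and of the stretching of the two forming bonds in the imaginary mode, C4-C9 makes up 70%. The optimised structure has C8-C1 measuring 2.40 Å at the transition state. The forecast of 2.32 Å for C8-C1 is 0.08 Å shorter than the calculated value and counts as a hit. The same structure has C4-C9 measuring 2.07 Å. The forecast of 2.20 Å for C4-C9 is 0.13 Å longer than the calculated value and counts as a hit. The product side of the path gives C8-C1 measuring 1.53 Å at the product end of the path and C4-C9 measuring 1.52 Å.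

Your last question was how far along the bonds are. By bond order is meant the Wiberg bond order in the IAO basis, by charge the IAO charge, at B3LYP-D3(BJ)/def2-SVP. The two new bonds carry a C8-C1 bond order of 0.24 at the transition state and a C4-C9 bond order of 0.39. Inside the ring of partner A, the saddle point has a C7-C6 bond order of 1.45, a C8-C7 bond order of 1.39 and a C6-C4 bond order of 1.34. Between the two alkyne carbons, the calculation finds a C1-C9 bond order of 2.27. C8-C1 stands at 25% of its change in bond order, and C4-C9 stands at 40% of its change in bond order. On average the two forming bonds stand at 33% of their change in bond order. The blind forecast that the transition state would be central does not hold: this is an early transition state.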